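`N#CC[N:2]=[N+:9]=[N-:3].C[C:1](C)=[CH:7]C=O`

Two bonds have to be made here: N2-C1 forms and N3-C7 forms. I read that off `N#CC[N:2]=[N+:9]=[N-:3].C[C:1](C)=[CH:7]C=O>>C[C:1]1(C)[N:2](CC#N)[N:9]=[N:3][C@H:7]1C=O`. No bond on the drawn structures is cut outright, and I commit to that.

Now the partners. The azide is `N#CC[N:2]=[N+:9]=[N-:3]`. N2 carries the cyanomethyl group, N9 is the central nitrogen with the formal positive charge, N3 is the terminal nitrogen with the formal negative charge. The alkene partner is `C[C:1](C)=[CH:7]C=O`. C1 carries two methyl groups. C7 carries one hydrogen and the aldehyde group.

I join the ends. N2 goes to C1, N3 goes to C7. C1 and C7 are already linked, and N2, N9 and N3 are a chain, so a ring closes. The product is `C[C:1]1(C)[N:2](CC#N)[N:9]=[N:3][C@H:7]1C=O`. C1-C7 drops to a single bond. N2-N9 drops to a single bond. The formal charges on the nitrogens are gone in the product as drawn.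

At the saddle point the reacting atoms C1, N2, N9, N3 and C7 form a ring of five atoms, and the aldehyde's carbonyl group is s-cis to the reacting C1-C7 double bond. The geometries of the saddle point and of the minima on both sides come from B3LYP-D3(BJ)/def2-SVP in the gas phase. All other levels are single points on those structures.

What is open? How high is the barrier? How much energy does ring closure give back? How far does each answer differ from one level to another?

I need a convention for the energies: unless something else is named, an energy here is an electronic energy at B3LYP-D3(BJ)/def2-SVP in the gas phase, and a barrier is counted from the separated molecules.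

I start at the geometry's own level. The saddle point stands at a barrier in electronic energy above the separated molecules at B3LYP-D3(BJ)/def2-SVP in the gas phase that comes to 11.7 kcal/mol. For the whole step I note a reaction energy in electronic energy between the separate, relaxed molecules of the two sides at B3LYP-D3(BJ)/def2-SVP in the gas phase that comes to -24.2 kcal/mol.

Next I keep the same functional name and change the basis set. The calculation finds a barrier in electronic energy above the separated molecules at B3LYP-D3(BJ)/6-31G(d)//B3LYP-D3(BJ)/def2-SVP in the gas phase that comes to 11.1 kcal/mol. Against my starting point, going from B3LYP-D3(BJ)/def2-SVP to B3LYP-D3(BJ)/6-31G(d)//B3LYP-D3(BJ)/def2-SVP, in electronic energy in the gas phase, moves the barrier, counted from the separated molecules, by 0.6 kcal/mol, which counts as about the same. The step itself comes with a reaction energy in electronic energy between the separate, relaxed molecules of the two sides at B3LYP-D3(BJ)/6-31G(d)//B3LYP-D3(BJ)/def2-SVP in the gas phase that comes to -25.0 kcal/mol.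

Two levels remain. I turn to one of them now, and it yields a barrier in electronic energy above the separated molecules at PBE0-D3(BJ)/def2-TZVP//B3LYP-D3(BJ)/def2-SVP in the gas phase that comes to 15.5 kcal/mol. Set beside the geometry's own level, going from B3LYP-D3(BJ)/def2-SVP to PBE0-D3(BJ)/def2-TZVP//B3LYP-D3(BJ)/def2-SVP, in electronic energy in the gas phase, raises the barrier, counted from the separated molecules, by 3.8 kcal/mol. For reactants to product I write down a reaction energy in electronic energy between the separate, relaxed molecules of the two sides at PBE0-D3(BJ)/def2-TZVP//B3LYP-D3(BJ)/def2-SVP in the gas phase that comes to -26.7 kcal/mol.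

One level is left. Here the computed result is a barrier in electronic energy above the separated molecules at M06-2X/def2-TZVP//B3LYP-D3(BJ)/def2-SVP in the gas phase that comes to 20.2 kcal/mol. The ring closure has a reaction energy in electronic energy between the separate, relaxed molecules of the two sides at M06-2X/def2-TZVP//B3LYP-D3(BJ)/def2-SVP in the gas phase that comes to -25.8 kcal/mol. As for the barrier's shift, going from B3LYP-D3(BJ)/def2-SVP to M06-2X/def2-TZVP//B3LYP-D3(BJ)/def2-SVP, in electronic energy in the gas phase, raises the barrier, counted from the separated molecules, by 8.4 kcal/mol.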